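The bonds to be made and broken, called by their atom labels, can be read off the drawn reaction: `[CH2:8]=[CH:3][CH:9]=[O:1].C1C[CH:4]=[CH:6]1>>C1C[C@@H:4]2[O:1][CH:9]=[CH:3][CH2:8][C@H:6]12`. The step drawn here, read from left to right, is a hetero-Diels-Alder reaction of a heterodiene with an alkene. The left side holds two molecules. Acrolein is a chain of four heavy atoms: C8 is double-bonded to C3, C3 single-bonded to C9, and C9 double-bonded to O1. Cyclobutene is a four-membered carbon ring with one double bond, between C4 and C6. Two new bonds form: C8-C6 closes at one end of the chain, and O1-C4 closes at the other. C8-C3 drops to a single bond, C9-O1 drops to a single bond, and C6-C4 drops to a single bond, while C3-C9 rises to a double bond. The product is one molecule: a six-membered ring of O1, C9, C3, C8, C6 and C4, fused to a four-membered carbon ring at C4 and C6. C8 is a methylene group, and C9, C4 and C6 each carry one hydrogen. C4 and C6 are drawn as stereocentres. Both levels are run on one set of geometries, from B3LYP-D3(BJ)/def2-SVP; a reaction energy is the difference between the separate, relaxed molecules of the two sides; the energies are electronic, in the gas phase. The reaction energy of this step is -30.6 kcal/mol at B3LYP/def2-SVP, -37.0 kcal/mol at B3LYP-D3(BJ)/def2-SVP: the reaction energy shifts by -6.4 kcal/mol. Among the 174 steps counted for this class, the shift has its median at -6.8 kcal/mol; -8.8 kcal/mol to -5.6 kcal/mol holds eight of ten; among those counted, this step lies inside that span. As to a further step of the class, the reaction energy at B3LYP-D3(BJ)/def2-SVP is estimated as the one at B3LYP/def2-SVP less 6.8 kcal/mol, usually to within 2.0 kcal/mol, as far as that span reaches from the median; it is the shift's spread that the margin measures: how near either level comes to the true value is another matter. For this step the rule yields -30.6 kcal/mol less 6.8 kcal/mol, that is -37.4 kcal/mol; the calculation at B3LYP-D3(BJ)/def2-SVP has -37.0 kcal/mol; 0.4 kcal/mol apart, inside the margin.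

How often such an estimate holds was counted on some computed cases of the class; for further cases it may hold less often.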